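Which bonds change in the step `CC/[CH:8]=[C:3](/C(=[OH+])[CH:6]=[CH2:4])C(F)(F)F>>CC[C@H:8]1[CH2:4][CH+:6]C(O)=[C:3]1C(F)(F)F`, where does its transition state lie, and how high is its barrier?

C4-C8 has to be made: it is the one bond that forms, and no bond breaks. C4-C6 drops to a single bond, and C3-C8 drops to a single bond as well, as does the C=O bond of the protonated carbonyl group. Reading the reactant from left to right, C8 carries an ethyl group and a hydrogen and is double-bonded to C3. C3 carries the trifluoromethyl group and is joined to an unlabelled carbon that bears the charged oxygen. That carbon is joined in turn to C6, and C6 is double-bonded to the methylene end C4. The cation thus holds a chain of five carbons, and the new bond joins the two ends of this chain. The product holds a five-membered carbon ring that bears an ethyl group, a trifluoromethyl group and a hydroxyl group. The ethyl group stays on C8 and the trifluoromethyl group stays on C3. The formal charge stands on oxygen in the reactant and on C6 in the product, where the oxygen-bearing carbon is drawn double-bonded to C3.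

As drawn, from left to right, this step is a Nazarov cyclisation.

The drawing leaves three things open: the distance between C4 and C8 along the path, the place of the transition state, and the height of the barrier. Unless something else is named, an energy here is an electronic energy at B3LYP-D3(BJ)/def2-SVP in the gas phase, and a barrier is counted from the minimum at the reactant end of the path. By bond order is meant the Wiberg bond order in the IAO basis, by charge the IAO charge.

Take C4 and C8, the two atoms that have to join: 3% into the stretch of the path in which the bonds change, the electronic energy at B3LYP-D3(BJ)/def2-SVP in the gas phase stands at 7.3 kcal/mol above the minimum at the reactant end of the path; C4-C8 is 2.65 Å long (bond order 0.08).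

Where does the transition state lie? The transition state lies at 57% of the stretch of the path in which the bonds change. How far has the bond change come there? Judged by how far the bond change has come at the transition state, 46% (under 40% early, over 60% late), the transition state is central; the per cent of the stretch says where it lies on the way, which is another measure. What do C4 and C8 show at the transition state? 57% into the stretch of the path in which the bonds change, the electronic energy at B3LYP-D3(BJ)/def2-SVP in the gas phase stands at 17.6 kcal/mol above the minimum at the reactant end of the path; C4-C8 is 2.03 Å long (bond order 0.47).

How high is the barrier? The climb comes out as a barrier of 17.6 kcal/mol in electronic energy above the minimum at the reactant end of the path at B3LYP-D3(BJ)/def2-SVP in the gas phase. Beside it stands a barrier of 17.4 kcal/mol in electronic energy above the minimum at the reactant end of the path at ωB97M-V/def2-TZVP//B3LYP-D3(BJ)/def2-SVP in the gas phase. Along the path the bonds change in one stage.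

At what point of the stretch does C4-C8 reach the middle of its change? C4-C8 reaches half of its change at 60% of the stretch of the path in which the bonds change.

Beyond the transition state, look at C4-C8 again: 76% into the stretch of the path in which the bonds change, the electronic energy at B3LYP-D3(BJ)/def2-SVP in the gas phase stands at 12.5 kcal/mol above the minimum at the reactant end of the path; C4-C8 is 1.75 Å long (bond order 0.77). The point at 76% of that stretch is not the path's end: its energy stands 11.3 kcal/mol above the minimum at the product end of the path. The step shows a reaction energy of 1.2 kcal/mol in electronic energy between the minima at the two ends of the path at B3LYP-D3(BJ)/def2-SVP in the gas phase.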